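In `C=C/[CH:8]=[N+:7](/C)[O-:2].CC(=O)N(C)C[C:1]#[CH:5]>>C=C[C@H:8]1[N:7](C)[O:2][CH:5]=[C:1]1CN(C)C(C)=O`, C8 of the nitrone partner carries a vinyl group and one hydrogen and is doubly bonded to N7. N7 bears a methyl group and the formal positive charge, and O2, singly bonded to N7, bears the formal negative charge. Three atoms in a row, C8, N7 and O2, thus make up the reacting part of this partner. In the alkyne partner, C1 and C5 are joined by a triple bond. C5 is the terminal carbon and carries one hydrogen. C1 carries a methylene group, and that methylene group leads to a nitrogen bearing a methyl group and an acetyl group. The amide group therefore stands one carbon away from C1. Neither partner holds a ring as drawn.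

As drawn, from left to right, this step is a 1,3-dipolar cycloaddition of a nitrone to an alkyne.

Two bonds form, C8-C1 and O2-C5. The vinyl-bearing carbon is thereby bonded to the carbon with the methylene group, and the hydrogen-bearing C5 is bonded to O2. The drawn product holds a ring of five atoms. Going round it, C8 is bonded to N7, N7 to O2, O2 to C5, C5 to C1 and C1 back to C8. C8-N7 drops to a single bond. C1-C5 is drawn triple on one side and double on the other. N7-O2 is drawn single on both sides.

For the path itself, unless something else is named, an energy here is an electronic energy at B3LYP-D3(BJ)/def2-SVP in the gas phase and a barrier is counted from the complex of the two partners. By bond order is meant the Wiberg bond order in the IAO basis, by charge the IAO charge.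

Where on the path does the transition state lie? The transition state comes at 42% of the stretch of the path in which the bonds change. The bonds to look at there are C8-C1 and O2-C5: at 42% of the stretch of the path in which the bonds change, the electronic energy at B3LYP-D3(BJ)/def2-SVP in the gas phase is 16.2 kcal/mol above the complex of the two partners, with C8-C1 at 2.25 Å (bond order 0.31), O2-C5 at 1.99 Å (0.39). How high is the barrier? The calculation gives a barrier that comes to 16.2 kcal/mol above the complex of the two partners, in electronic energy at B3LYP-D3(BJ)/def2-SVP in the gas phase. Beside it stands a barrier that comes to 18.4 kcal/mol above the complex of the two partners, in electronic energy at ωB97M-V/def2-TZVP//B3LYP-D3(BJ)/def2-SVP in the gas phase. How far have the two forming bonds come at the transition state? At the transition state the two forming bonds stand, on average, at 33% of their change in bond order; under 40% counts as early and over 60% as late, so it is early; the per cent of the stretch measures something else, the place on the way. The path has a single stage.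

Then the bonds to look at are C8-C1 and O2-C5: at 97% of the stretch of the path in which the bonds change, the electronic energy at B3LYP-D3(BJ)/def2-SVP in the gas phase is 25.4 kcal/mol below the complex of the two partners, with C8-C1 at 1.60 Å (bond order 0.92), O2-C5 at 1.41 Å (1.01). The point at 97% of that stretch is not the path's end: its energy stands 11.6 kcal/mol above the minimum at the product end of the path. The step has a -37.0 kcal/mol reaction energy between the minima at the two ends of the path, in electronic energy at B3LYP-D3(BJ)/def2-SVP in the gas phase.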